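In the nitrone `COC(=O)C[N+:9](=[CH2:4])[O-:3]`, N9 carries a formal positive charge and three neighbours: O3, which carries a formal negative charge; C4, a methylene end joined to N9 by a double bond; and a second methylene carbon that links N9 to a methyl ester group. The ester group therefore stands on the carbon next to N9, while C4 bears only two hydrogens beyond its bond to N9. In the alkene `C1[CH:1]=[CH:5]1`, C1 and C5 are joined by a double bond, each bears one hydrogen, and both are bonded to the same methylene carbon, so the molecule is a ring of three carbons. The step as drawn is `COC(=O)C[N+:9](=[CH2:4])[O-:3].C1[CH:1]=[CH:5]1>>COC(=O)C[N:9]1[CH2:4][C@@H:1]2C[C@@H:5]2[O:3]1`. The step drawn here, read from left to right, is a 1,3-dipolar cycloaddition of a nitrone to an alkene. The reacting atoms are C4, N9 and O3 of one molecule and C1 and C5 of the other. Two bonds form: C4-C1 joins the methylene end to one alkene carbon, and O3-C5 joins the oxygen to the other. C4-N9 drops to a single bond, and C1-C5 drops to a single bond. At the saddle point, the five reacting atoms form a ring, and the transition state is exo. The product `COC(=O)C[N:9]1[CH2:4][C@@H:1]2C[C@@H:5]2[O:3]1` contains a new ring of five atoms, made up of N9, C4, C1, C5 and O3, which shares C1-C5 with the ring of three carbons. N9 and O3 carry no formal charge in it, N9 keeps the arm with the ester group, and C1 and C5 are drawn with defined configurations. The geometries come from B3LYP-D3(BJ)/def2-SVP; the barriers, electronic energies in the gas phase, count from the complex of the two partners. At B3LYP-D3(BJ)/def2-SVP the saddle point lies 1.7 kcal/mol below the separated molecules and above the complex to which they first bind, 6.7 kcal/mol below them: the barriers here count from that complex. The depth of the complex is no sharp number here: in a double-zeta basis close partners borrow each other's basis functions, and that lowers both the complex and the transition state by a few kcal/mol against the separated molecules. The barrier of this step: 5.0 kcal/mol at B3LYP-D3(BJ)/def2-SVP; 6.8 kcal/mol at B3LYP-D3(BJ)/def2-TZVP; the move, +1.8 kcal/mol. That move has a median of +2.5 kcal/mol in its class (386 steps computed alike) and runs from +1.7 kcal/mol to +3.1 kcal/mol in eight of ten: this step lies inside that span. For a next step of this class computed alike: add the class's median to the barrier at B3LYP-D3(BJ)/def2-SVP and allow for 0.8 kcal/mol: in eight of ten or more of these steps the sum lay that near the barrier at B3LYP-D3(BJ)/def2-TZVP. For this step the sum is 7.5 kcal/mol and the barrier at B3LYP-D3(BJ)/def2-TZVP 6.8 kcal/mol: 0.7 kcal/mol apart, within the allowance; taken as it is, the barrier at B3LYP-D3(BJ)/def2-SVP misses that at B3LYP-D3(BJ)/def2-TZVP by 1.8 kcal/mol; this step is itself among the 386 steps counted.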